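The bonds that have to be made in `O=C1CC[N+:2](=[CH2:7])[N-:5]1.N#CC[C:3]#[CH:4]>>N#CC[C:3]1=[CH:4][CH2:7][N:2]2CCC(=O)[N:5]21` are C7-C4 and N5-C3, and no atom leaves its partner. As drawn, from left to right, this step is a 1,3-dipolar cycloaddition of an azomethine imine to an alkyne. The azomethine imine is a five-membered ring of N2, N5, a carbonyl carbon and two methylene carbons, with N5 bonded to the carbonyl carbon and to N2. N2 bears the formal positive charge and a double bond to the exocyclic methylene carbon C7, and N5 bears the formal negative charge. The alkyne is terminal: C4 carries one hydrogen, and C3 carries a cyanomethyl group. C7-C4 joins the methylene carbon to the terminal alkyne carbon, and N5-C3 joins the negatively charged nitrogen to the substituted alkyne carbon. In the product, C7-N2 is a single bond and C4-C3 is a double bond. The new five-membered ring consists of N2, C7, C4, C3 and N5, and it shares the bond between the two nitrogens with the ring of the azomethine imine. One level serves throughout, B3LYP-D3(BJ)/def2-SVP, and the energies are electronic; each barrier stands above the separated molecules; the geometries are those optimised in the gas phase, and a solvent model enters by single-point energies on them. This step's barrier stands at 7.8 kcal/mol in a conductor-like polarizable continuum model of acetonitrile and at 7.1 kcal/mol in the SMD (solvation model based on density) continuum model of acetonitrile; that makes a shift of -0.7 kcal/mol. Across the 207 steps counted in this class, the median shift of the barrier is -0.7 kcal/mol; eight of ten lie between -1.3 kcal/mol and -0.3 kcal/mol; this step, itself counted, lies within that span. As for a further step of this class, to get the barrier in the SMD model of acetonitrile, take 0.7 kcal/mol off the one in the conductor-like model of acetonitrile, the margin being 0.6 kcal/mol, the farthest that the span runs from its median; that margin is on the change of model alone; with 0.6 kcal/mol of margin on 0.7 kcal/mol, eight cases of ten share the sign of the shift, while its size runs from -1.3 kcal/mol to -0.3 kcal/mol. For the step at hand, 7.8 kcal/mol less 0.7 kcal/mol gives 7.1 kcal/mol, the very value computed in the SMD model of acetonitrile, to the tenth; without the 0.7 kcal/mol of the rule the gap is 0.7 kcal/mol.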